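`C[N:8]=[N+:7]=[N-:2].CC(C)(C)C[C:3]#[CH:6]`

Bonds to make: N8-C6 and N2-C3, in `C[N:8]=[N+:7]=[N-:2].CC(C)(C)C[C:3]#[CH:6]>>CC(C)(C)C[c:3]1[n:2][n:7][n:8](C)[cH:6]1`. As drawn, from left to right, this step is a 1,3-dipolar cycloaddition of an azide to an alkyne.

Left side first, two molecules. One is methyl azide, a chain of three nitrogens: N8 carries the methyl group and a double bond to N7, N7 has the formal positive charge, and N2, the chain's end, has the formal negative charge. The other is a terminal alkyne with its triple bond between C6 and C3: C6 carries a hydrogen, and C3 carries a neopentyl group through that group's methylene end. Right side, one molecule: a ring of five atoms, three nitrogens and two carbons, with no formal charge on any atom. Every atom of both molecules is in it, and no small fragment leaves. Note for later: no bond has to break outright here. N8-N7, double in the azide, and C6-C3, triple in the alkyne, both become ring bonds. N8-C6 closes the ring at one end of the azide chain, N2-C3 at the other. Watch the placing: C6 stands in the ring between the methyl-bearing N8 and the neopentyl-bearing C3, and the ring's other carbon-nitrogen contact is N2-C3.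

The level is B3LYP-D3(BJ)/def2-SVP in the gas phase, for geometries and harmonic frequencies too; the class is one in which two molecules become one; each reaction energy is the difference between the separate, relaxed molecules of the two sides: what the product side has, less what the reactant side has; each species counts as an ideal gas at 1 atm, 298.15 K. The correction of this step is +17.7 kcal/mol: its reaction energy is -74.7 kcal/mol in electronic energy and -57.0 kcal/mol in free energy. +13.9 kcal/mol is the entropy term by itself: two freely moving molecules have become one, which trades translation and rotation for vibration; zero-point energy and thermal enthalpy make up the other +3.8 kcal/mol of the correction. Class aside, over 22,021 computed steps in which two molecules become one, none larger than 28 non-hydrogen atoms, the middle one of the corrections is +18.1 kcal/mol; four in five stay between +16.1 kcal/mol and +19.7 kcal/mol; so a step of no known class is estimated by its electronic reaction energy plus 18.1 kcal/mol, with 2.0 kcal/mol as the margin. That count is mostly of cycloadditions, though, and a whole class of any kind can lie outside its margin, often at about 15 kcal/mol. Set apart as this class, 427 counted steps show a median correction of +18.3 kcal/mol, with +16.9 kcal/mol to +19.8 kcal/mol for four in five; this step's own correction lies inside that range. The finer rule puts the reaction energy in free energy of a further step of the class at its electronic reaction energy plus 18.3 kcal/mol, margin 1.5 kcal/mol, that range's farthest reach from its median; a margin here is on the correction alone, not on the reaction energy's own accuracy. Worked on this step, the rule by the count of molecules gives -56.6 kcal/mol; computed: -57.0 kcal/mol; 0.4 kcal/mol apart, inside the count's margin of 2.0 kcal/mol. With the class's median instead, -74.7 kcal/mol plus 18.3 kcal/mol makes -56.4 kcal/mol, 0.6 kcal/mol away from the computed -57.0 kcal/mol, inside the class's margin of 1.5 kcal/mol; here the coarser rule comes nearer.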